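In `C=C[N:4]=[N+:3]=[N-:7].C[C:2](C)=[CH:6]C1OCCO1>>C=C[N:4]1[N:3]=[N:7][C:2](C)(C)[C@H:6]1C1OCCO1` the bonds I have to make are N4-C6 and N7-C2. Nothing drawn comes apart outright, yet two double bonds go: C6-C2 drops to a single bond, and N4-N3 drops to a single bond. N4 carries the vinyl group, C2 carries the two methyl groups, and C6 carries the ring with the two oxygens. The product holds a new ring of five atoms: N4, N3, N7, C2 and C6. The step drawn here, read from left to right, is a 1,3-dipolar cycloaddition of an azide to an alkene.

When I read a barrier for a step like this, the first thing I want to know is the level behind it. The saddle point and the minima on both sides were optimised at B3LYP-D3(BJ)/def2-SVP. Every other level here is a single point on those same structures. Plain questions, then. How high is the barrier at the geometry's own level? What do the other levels give for this one saddle point? What does each give for the energy of the whole step? And how far does each barrier stand from the starting figure? The level is B3LYP-D3(BJ)/def2-SVP in the gas phase, the energies are given in electronic energy and a barrier is counted from the separated molecules, unless something else is named.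

The starting figure, from the geometry's own level, is a barrier of 10.8 kcal/mol at B3LYP-D3(BJ)/def2-SVP in the gas phase, in electronic energy, above the separated molecules. Keeping that method and changing only the basis set, the calculation arrives at a barrier of 17.3 kcal/mol at B3LYP-D3(BJ)/def2-TZVP//B3LYP-D3(BJ)/def2-SVP in the gas phase, in electronic energy, above the separated molecules. With that basis set and another functional, the saddle point stands at a barrier of 17.1 kcal/mol at PBE0-D3(BJ)/def2-TZVP//B3LYP-D3(BJ)/def2-SVP in the gas phase, in electronic energy, above the separated molecules. Two levels on a different basis set remain. One of them comes to a barrier of 21.0 kcal/mol at B3LYP/6-31G(d)//B3LYP-D3(BJ)/def2-SVP in the gas phase, in electronic energy, above the separated molecules. The other comes to a barrier of 14.9 kcal/mol at M06-2X/6-31G(d)//B3LYP-D3(BJ)/def2-SVP in the gas phase, in electronic energy, above the separated molecules.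

Now the other end of the step: the product set against the two starting molecules. The geometry's own level has a reaction energy of -33.6 kcal/mol at B3LYP-D3(BJ)/def2-SVP in the gas phase, in electronic energy, between the separate, relaxed molecules of the two sides. With the basis set changed, the step comes out with a reaction energy of -24.9 kcal/mol at B3LYP-D3(BJ)/def2-TZVP//B3LYP-D3(BJ)/def2-SVP in the gas phase, in electronic energy, between the separate, relaxed molecules of the two sides. The other functional on that basis set gives a reaction energy of -33.8 kcal/mol at PBE0-D3(BJ)/def2-TZVP//B3LYP-D3(BJ)/def2-SVP in the gas phase, in electronic energy, between the separate, relaxed molecules of the two sides. The remaining pair opens with a reaction energy of -23.8 kcal/mol at B3LYP/6-31G(d)//B3LYP-D3(BJ)/def2-SVP in the gas phase, in electronic energy, between the separate, relaxed molecules of the two sides. It closes with a reaction energy of -40.8 kcal/mol at M06-2X/6-31G(d)//B3LYP-D3(BJ)/def2-SVP in the gas phase, in electronic energy, between the separate, relaxed molecules of the two sides.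

What do the barriers come to when each is counted against the starting figure? I take the levels in the same order. Set against B3LYP-D3(BJ)/def2-SVP, B3LYP-D3(BJ)/def2-TZVP//B3LYP-D3(BJ)/def2-SVP raises the barrier, counted from the separated molecules, by 6.5 kcal/mol; both barriers are in electronic energy in the gas phase. For the next level, set against B3LYP-D3(BJ)/def2-SVP, PBE0-D3(BJ)/def2-TZVP//B3LYP-D3(BJ)/def2-SVP raises the barrier, counted from the separated molecules, by 6.3 kcal/mol; both barriers are in electronic energy in the gas phase. With the other basis set, set against B3LYP-D3(BJ)/def2-SVP, B3LYP/6-31G(d)//B3LYP-D3(BJ)/def2-SVP raises the barrier, counted from the separated molecules, by 10.2 kcal/mol (this shift includes the effect of dropping the dispersion correction); both barriers are in electronic energy in the gas phase. For the remaining level, set against B3LYP-D3(BJ)/def2-SVP, M06-2X/6-31G(d)//B3LYP-D3(BJ)/def2-SVP raises the barrier, counted from the separated molecules, by 4.1 kcal/mol; both barriers are in electronic energy in the gas phase.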